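The forecaster reasoned from the structures alone, and it thought first of how the two molecules would meet. They stand in this drawing: `Fc1ccc([N:9]=[N+:5]=[N-:2])cc1.COC(=O)CC[C:4]#[CH:7]>>COC(=O)CC[c:4]1[n:2][n:5][n:9](-c2ccc(F)cc2)[cH:7]1`. The step drawn here, read from left to right, is a 1,3-dipolar cycloaddition of an azide to an alkyne. Before anything can be estimated, the atoms have to be placed: partner A is `[N-:2]=[N+:5]=[N:9]c1ccc(F)cc1`, which bears N2, N5 and N9, and partner B is `[CH:7]#[C:4]CCC(=O)OC`, which bears C4 and C7. N9 carries the fluorophenyl ring. C4 carries the chain that ends in the methyl ester, and C7 carries a hydrogen. Two bonds form, N9-C7 and N2-C4. The product, `COC(=O)CC[c:4]1[cH:7][n:9](-c2ccc(F)cc2)[n:5][n:2]1`, holds a ring of five atoms: N9, N5, N2, C4 and C7.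

The forecaster thought of the azide as the three-atom part and of the alkyne as the two-atom part. It reasoned that neither partner was strongly polarised. It judged the fluorine a mild influence and the ester too remote to matter. It expected only weak orbital matching, and it reasoned that the linear azide and the linear alkyne would have to distort before bonding energy came back. The forecaster concluded that this distortion would make the climb a costly one. It expected N9-C7 to be the shorter forming bond, because it thought the terminal carbon C7 the open and natural site. N2-C4, at the substituted carbon, should lag behind. The forecaster pictured both partners as already bent, and it judged the transition state to be central.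

What has to be known first is the geometry of the saddle point, where the reacting atoms form a ring of five atoms. How close has C7 come to N9? The optimised structure has N9-C7 measuring 2.16 Å at the transition state. The forecast of 2.15 Å for N9-C7 turned out 0.01 Å too short, which counts as a hit. And the second pair of atoms, N2 and C4? The calculation finds N2-C4 measuring 2.17 Å. The forecast of 2.30 Å for N2-C4 turned out 0.13 Å too long, which counts as a hit. Set side by side, N9-C7 at the transition state, 2.16 Å, and N2-C4, 2.17 Å, are about the same. What distance is still to be closed? The new ring has N9-C7 measuring 1.36 Å at the product end of the path and N2-C4 measuring 1.37 Å.

A distance alone says nothing of the price, so the next thing to ask is how high the climb is. The level is ωB97M-V/def2-TZVP//B3LYP-D3(BJ)/def2-SVP in the gas phase, the energies are given in electronic energy and a barrier is counted from the separated molecules, unless something else is named. Level after level on the same structures (the saddle point and the minima on both sides, from B3LYP-D3(BJ)/def2-SVP), the barrier in electronic energy above the separated molecules in the gas phase reads 13.3 kcal/mol at B3LYP-D3(BJ)/def2-SVP, 20.9 kcal/mol at B3LYP/6-31G(d), 18.1 kcal/mol at B3LYP-D3(BJ)/def2-TZVP, 19.3 kcal/mol at M06-2X/6-311+G(d,p) and 19.7 kcal/mol at ωB97M-V/def2-TZVP. The blind forecast of 26.0 kcal/mol for the barrier in electronic energy above the separated molecules at ωB97M-V/def2-TZVP//B3LYP-D3(BJ)/def2-SVP in the gas phase turned out 6.3 kcal/mol too high. What lies on the far side of the saddle point? The step as a whole comes to a -72.6 kcal/mol reaction energy in electronic energy between the separate, relaxed molecules of the two sides at ωB97M-V/def2-TZVP//B3LYP-D3(BJ)/def2-SVP in the gas phase.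

How far have the bonds come at the saddle point? Distances cannot answer that by themselves, and a measure of bonding has to be brought in. Charges are IAO charges and bond orders are Wiberg bond orders in the IAO basis, at B3LYP-D3(BJ)/def2-SVP. The two new contacts carry an N9-C7 bond order of 0.29 at the transition state and an N2-C4 bond order of 0.31. The bond order of N9-C7 at the transition state, 0.29, and that of N2-C4, 0.31, are about the same. What of the bonds that both molecules bring with them? The same structure has an N9-N5 bond order of 1.40 at the transition state, an N5-N2 bond order of 2.13 and a C7-C4 bond order of 2.52.

Has charge moved on the atoms that bond? N9 carries -0.25 e on N9 at the reactant end of the path and -0.18 e on N9 at the transition state. C7 carries -0.23 e on C7 at the reactant end of the path and -0.20 e on C7 at the transition state. And across the two molecules as wholes? The saddle point shows a net charge of -0.01 e on partner A at the transition state and a net charge of 0.01 e on partner B at the transition state.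

One more measure is needed, the share of the whole change already covered. Along that scale, N9-C7 stands at 24% of its change in bond order at the transition state, and N2-C4 stands at 23% of its change in bond order. On average the two forming bonds stand at 23% of their change in bond order. At the transition state, N9-C7 and N2-C4 are about equally far along, and the calculation assigns the pair a synchronicity of 0.99 at the transition state. Does the path break into parts? Along the path the bonds change in one stage, and along the path N9-C7 and N2-C4 change together. Where on the path, then, does this saddle point lie? The blind forecast that the transition state would be central does not hold: this is an early transition state.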